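The reactant end of the path holds two partners, the nitrone `CC[N+:6](=[CH2:8])[O-:7]` and the alkene `C[CH:1]=[CH2:9]`. In the nitrone, N6 carries the ethyl group and a formal positive charge, and it is bonded to two further atoms: O7, which bears a formal negative charge, and the methylene carbon C8, joined to N6 by a double bond. The alkene has a double bond between C1, which bears the methyl group, and the terminal methylene carbon C9. Neither C8 nor O7 has a bond to the alkene at this end of the path. As drawn, the step runs `CC[N+:6](=[CH2:8])[O-:7].C[CH:1]=[CH2:9]>>CC[N:6]1[CH2:8][CH2:9][C@H:1](C)[O:7]1`. As drawn, from left to right, this step is a 1,3-dipolar cycloaddition of a nitrone to an alkene.

The drawn product, `CC[N:6]1[CH2:8][CH2:9][C@H:1](C)[O:7]1`, is a ring of five atoms: N6, C8, C9, C1 and O7, in that sequence around the ring. The ethyl group stays on N6 and the methyl group stays on C1, and C1 is now a stereocentre. Two new bonds close this ring, C8-C9 and O7-C1. C8-N6 drops to a single bond, and C9-C1 drops to a single bond. N6 and O7 stay joined in the ring, and their formal charges are gone from the drawing. The path in the calculation passes through the endo transition state, the reference group being the methyl group.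

Following the path calls for energies and bond orders. The level is B3LYP-D3(BJ)/def2-SVP in the gas phase, the energies are given in electronic energy and a barrier is counted from the complex of the two partners, unless something else is named. Bond orders are Wiberg bond orders in the IAO basis and charges are IAO charges.

The pairs of atoms to look at are C8 with C9 and O7 with C1, the ends of the two bonds that form. 3% into the stretch of the path in which the bonds change, the electronic energy at B3LYP-D3(BJ)/def2-SVP in the gas phase stands at 4.4 kcal/mol above the complex of the two partners; C8-C9 is 2.77 Å long (bond order 0.06), O7-C1 is 2.58 Å long (0.06).

Where does the transition state lie? The transition state is reached at 48% of the stretch of the path in which the bonds change. How high does it stand? The calculation finds a 13.6 kcal/mol barrier in electronic energy above the complex of the two partners at B3LYP-D3(BJ)/def2-SVP in the gas phase. Beside it stands a 17.7 kcal/mol barrier in electronic energy above the complex of the two partners at ωB97M-V/def2-TZVP//B3LYP-D3(BJ)/def2-SVP in the gas phase. How far have the two forming bonds come at the transition state? Early or late is judged here by the bond orders: on average the two forming bonds have come 37% of their way at the transition state (early under 40%, late over 60%), which makes it early; the place on the way, in per cent of the stretch, is a second measure. Along the path the bonds change in one stage.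

C8-C9 and O7-C1 are the bonds to read once more. 100% into the stretch of the path in which the bonds change, the electronic energy at B3LYP-D3(BJ)/def2-SVP in the gas phase stands at 21.2 kcal/mol below the complex of the two partners; C8-C9 is 1.58 Å long (bond order 0.97), O7-C1 is 1.59 Å long (0.86). The point at 100% of that stretch is not the path's end: its energy stands 5.4 kcal/mol above the minimum at the product end of the path. In the calculation, the step has a reaction energy that comes to -26.6 kcal/mol in electronic energy between the minima at the two ends of the path at B3LYP-D3(BJ)/def2-SVP in the gas phase.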